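Which groups sit on the labelled atoms, as drawn? Take the reaction `COC(=O)[C:7](/[CH:6]=[CH:2]/C1CC1)=[N+:8]=[N-:3]>>COC(=O)[C:7]1=[CH:6][C@@H:2](C2CC2)[N:3]=[N:8]1`. C7 carries the methyl ester group, and it is bonded to C6 and to the diazo nitrogen N8. C6 carries a hydrogen and stands between C7 and C2. C2 carries a hydrogen and a cyclopropyl group. N3 is the terminal nitrogen and carries no group at all. The ester group and the cyclopropyl group thus stand at opposite ends of the carbon chain, with C6 between them, and each appears unchanged on both sides of the arrow.

The step drawn here, read from left to right, is a 1,5-electrocyclisation of a vinyldiazo compound to a 3H-pyrazole.

What is the reactant? It is an open chain of five atoms, running C2, C6, C7, N8, N3. C2 and C6 are joined by a carbon-carbon double bond, with the cyclopropyl group and C7 drawn trans across it. The diazo unit carries two formal charges, plus on N8 and minus on N3.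

What is the product? It is a neutral ring of five atoms, holding three carbons and two nitrogens side by side, and no formal charge is drawn on any of them. Its carbon-carbon double bond now lies between C6 and C7, and its nitrogen-nitrogen double bond lies between N3 and N8. The ester group stays on C7, which is now a ring atom bonded to N8. The cyclopropyl group stays on C2, which now has four different neighbours and is drawn as a single stereocentre.

Which bonds change between these two structures? C2-N3 forms, and it is the new bond that joins the two ends of the chain and closes the ring. C6-C7 rises to a double bond. C2-C6 drops to a single bond, and so does C7-N8. N8-N3 is drawn as a double bond on both sides of the arrow. No bond on the drawn structures breaks outright.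

Where does the new bond land? One of its ends is the terminal nitrogen N3, and the other is C2, the carbon bearing the cyclopropyl group.

A bond's progress is the share made of its change in Wiberg bond order from end to end of the path; the energies, electronic, in the gas phase, at B3LYP-D3(BJ)/def2-SVP, count from the minimum at the reactant end of the path. 28.1 kcal/mol up to the saddle point, +2.6 kcal/mol from end to end of the path. The saddle point has C2-N3 at 2.15 Å (bond order 0.46).

The 58 steps of its class, computed alike, have a median of 41% for how far the forming bond has come at the saddle point, and eight of ten lie between 38% and 43%; here it is 43%: this step lies at the upper edge of that span. Cut in two at their median reaction energy, -2.4 kcal/mol, these steps part so: the half with the lower reaction energies has its saddle points at a median of 40%, the other half at 42%: in this class the bonds have come less far at the saddle points of the steps with the lower reaction energies; this step is of the half with the higher reaction energies. Three classes computed alike, in the order of their median reaction energies, each with that median and with the median of how far the bonds have come at its saddle points: an addition of a singlet carbene to an alkyne (a cyclopropene forms), 45 steps: -66.8 kcal/mol, 26%; a six-electron ring closure of a dienylketene to a cyclohexa-2,4-dienone, 94 steps: -28.2 kcal/mol, 28%; this step's class, 58 steps: -2.4 kcal/mol, 41%. B3LYP-D3(BJ)/def2-SVP puts this step's reaction energy too high: on the same geometries ωB97M-V/def2-TZVP gives -5.9 kcal/mol. In electronic energy the path therefore ends below its start, not above. At ωB97M-V/def2-TZVP the median reaction energy for this step's class would be about -9 kcal/mol in place of -2.4 kcal/mol.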